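`N[c:8]1n[c:6](N)[nH:7][c:1]1N`

An amino group stands on each of C1, C6 and C8, and a hydrogen stands on N7, in the step `N[c:8]1n[c:6](N)[nH:7][c:1]1N>>[H]/[N:7]=[C:1](\N)[C@:8]1(N)N=[C:6]1N`. A carbon-carbon bond forms, an aromatic carbon-nitrogen bond breaks, two aromatic carbon-nitrogen bonds become double bonds, an aromatic carbon-carbon bond becomes a single bond and an aromatic carbon-nitrogen bond becomes a single bond: this step and the other members of its class, steps that start from one molecule, taken from two public data sets and computed anew, share this pattern of bonds. In the steps of one class the same bonds change and the same ones share an atom; the members have at most 9 non-hydrogen atoms. The starting material is a triaminoimidazole, a five-membered ring. N7 lies between C1 and C6, the other ring nitrogen, which carries no label and no hydrogen, lies between C6 and C8, and C1 is bonded directly to C8. The new bond is C6-C8, and it joins two carbons that share the unlabelled nitrogen as a neighbour. N7-C6 breaks, and that opens the five-membered ring. C1-C8 drops to a single bond, and N7-C1 rises to a double bond. At the saddle point C6, C8, C1 and N7 form a ring of four atoms. The product is an azirine: C6, C8 and the unlabelled nitrogen make a new three-membered ring, with a double bond from that nitrogen to C6. C8 now bears an amino group and C1, which stands outside the ring. C1 bears an amino group and N7, now an imine nitrogen with its hydrogen, and these make an amidine group on C8. One level throughout, B3LYP-D3(BJ)/def2-SVP, gas phase, geometries and harmonic frequencies included; in this class one molecule passes through the saddle point; each barrier is taken from the minimum at the reactant end of the path. The zero-point energy is the vibrational energy left at absolute zero; the saddle point's share less the starting point's is added to the electronic barrier. The electronic barrier of this step, 76.6 kcal/mol, becomes 73.6 kcal/mol with zero-point energy: the correction amounts to -3.0 kcal/mol. Four in five of 51 counted steps of the class show a correction from -4.5 kcal/mol to -3.1 kcal/mol, median -3.8 kcal/mol; this step's correction lies over that range. The rule to carry over: electronic barrier less 3.8 kcal/mol gives the barrier with zero-point energy, within 0.7 kcal/mol for at least four in five counted steps. What the median correction gives here, 72.8 kcal/mol, misses the computed 73.6 kcal/mol by 0.8 kcal/mol: outside the margin.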